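`[CH:3]#[N+:4][CH2-:7].N#C[C:2]1=[CH:1]C(=O)C=CC1=O`

Take the bonds C3-C2, C7-C1 and C2-C1: which have to be made, and which broken, in `[CH:3]#[N+:4][CH2-:7].N#C[C:2]1=[CH:1]C(=O)C=CC1=O>>N#C[C@@:2]12C(=O)C=CC(=O)[C@@H:1]1[CH2:7][N:4]=[CH:3]2`? The step drawn here, read from left to right, is a 1,3-dipolar cycloaddition of a nitrile ylide to an alkene. What stands on the left? The nitrile ylide is a chain of three heavy atoms: C3 carries one hydrogen and a triple bond to N4, N4 bears the formal plus charge, and C7 is a methylene end with the formal minus charge. Its partner is a quinone, a six-membered ring with two carbonyl groups. C1 and C2 are the ring carbons joined by a double bond, C1 with one hydrogen and C2 with the cyano group, and each stands next to a ring carbonyl. What stands on the right? One neutral molecule, with no formal charges. C3-C2 and C7-C1 are new, and C2-C1 drops to a single bond. No atom leaves its partner. The triple bond at C3 is now a double bond to N4. C2, C1, C7, N4 and C3 make up a five-membered ring, which shares C2-C1 with the six-membered ring. And the neighbours of C2? Four carbons: the cyano carbon, a carbonyl carbon, C1 and C3. Both levels are run on one set of geometries, from B3LYP-D3(BJ)/def2-SVP; reaction energies are differences between the separate, relaxed molecules of the two sides; the comparison is of electronic energies in the gas phase. The reaction energy of this step is -61.7 kcal/mol at B3LYP-D3(BJ)/def2-SVP, -70.2 kcal/mol at ωB97M-V/def2-TZVP: a shift of -8.5 kcal/mol. In this class, with 262 steps counted, the median shift is -6.6 kcal/mol, with eight of ten between -7.9 kcal/mol and -5.8 kcal/mol; among those counted, this step lies under that span. For a further step of this class, take 6.6 kcal/mol off its reaction energy at B3LYP-D3(BJ)/def2-SVP to estimate the one at ωB97M-V/def2-TZVP, usually to within 1.3 kcal/mol, as far as that span reaches from the median; the margin is on the shift between the two levels alone, not on how accurate either level is. On this step: -61.7 kcal/mol less 6.6 kcal/mol gives -68.3 kcal/mol; the calculation at ωB97M-V/def2-TZVP has -70.2 kcal/mol, a gap of 1.9 kcal/mol, outside the margin.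

How often such an estimate holds was counted on some computed cases of the class; for further cases it may hold less often.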